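`C/[CH:1]=[CH:3]/[CH:7]=[CH:8]/Cl.Fc1cccc([CH:5]=[O:4])c1`

What is the barrier of this step, and how does the number depend on its starting point, the level of theory and the medium?

In the diene, C1 carries a methyl group and C8 a chlorine atom, with C3 and C7 between them. In the aldehyde, C5 carries a phenyl ring with a meta fluorine and is double-bonded to O4. The reaction as drawn is `C/[CH:1]=[CH:3]/[CH:7]=[CH:8]/Cl.Fc1cccc([CH:5]=[O:4])c1>>C[C@@H:1]1[CH:3]=[CH:7][C@H:8](Cl)[C@@H:5](c2cccc(F)c2)[O:4]1`. The step drawn here, read from left to right, is a hetero-Diels-Alder reaction of a diene with a heterodienophile. Two bonds form, C8-C5 and C1-O4, and these close a six-membered ring that contains O4. C5-O4, C1-C3 and C7-C8 drop to single bonds, and C7-C3 rises to a double bond. The transition state is exo, and its reacting atoms form a ring of six atoms.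

The forecaster judged the diene unactivated. The forecaster reasoned that the methyl group was only a weak donor and that the chlorine was inductively withdrawing. The forecaster thought the aldehyde a poor partner because its carbon-oxygen pi bond was strong and polarized. The meta fluorine should help a little. The forecaster argued that no Lewis acid or polar medium was there to stabilise charge separation, so the gas-phase barrier should be raised. Two new single bonds in exchange for two pi bonds should release energy. The forecaster reasoned that one lost pi bond was the strong carbonyl bond, so the gain should be limited.

For the numbers below, the level is ωB97M-V/def2-TZVP//B3LYP-D3(BJ)/def2-SVP in the gas phase, the energies are given in electronic energy and a barrier is counted from the separated molecules, unless something else is named. The step has a 23.7 kcal/mol barrier above the separated molecules, in electronic energy at ωB97M-V/def2-TZVP//B3LYP-D3(BJ)/def2-SVP in the gas phase. The blind forecast of 30.0 kcal/mol for the barrier in electronic energy above the separated molecules at ωB97M-V/def2-TZVP//B3LYP-D3(BJ)/def2-SVP in the gas phase was 6.3 kcal/mol too high.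

From where is this barrier counted? The two partners form a complex at the reactant end of the path, and the calculation gives a 27.6 kcal/mol barrier above the complex of the two partners, in electronic energy at ωB97M-V/def2-TZVP//B3LYP-D3(BJ)/def2-SVP in the gas phase. As for the distance between the two zeros, counted from the complex of the two partners the barrier in electronic energy at B3LYP-D3(BJ)/def2-SVP in the gas phase is 6.3 kcal/mol higher than counted from the separated molecules. One caution: in a basis of this size each partner borrows the other's basis functions once the two are close, which lowers the complex and the transition state by a few kcal/mol against the separated molecules (basis-set superposition).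

Next comes the level of theory. Keeping the structures of the saddle point and of the minima on both sides as B3LYP-D3(BJ)/def2-SVP gave them, the barrier in electronic energy above the separated molecules in the gas phase is 18.1 kcal/mol at B3LYP-D3(BJ)/def2-SVP, 18.4 kcal/mol at B3LYP-D3(BJ)/6-31G(d), 21.6 kcal/mol at M06-2X/6-311+G(d,p), 20.7 kcal/mol at M06-2X/6-31G(d) and 23.7 kcal/mol at ωB97M-V/def2-TZVP. Keeping the functional of the geometry and changing the basis, set against B3LYP-D3(BJ)/def2-SVP, B3LYP-D3(BJ)/6-31G(d)//B3LYP-D3(BJ)/def2-SVP moves the barrier, counted from the separated molecules, by 0.3 kcal/mol: the two values count as about the same; both barriers are in electronic energy in the gas phase. Changing the functional as well, set against B3LYP-D3(BJ)/def2-SVP, M06-2X/6-31G(d)//B3LYP-D3(BJ)/def2-SVP raises the barrier, counted from the separated molecules, by 2.6 kcal/mol; both barriers are in electronic energy in the gas phase, and set against B3LYP-D3(BJ)/def2-SVP, M06-2X/6-311+G(d,p)//B3LYP-D3(BJ)/def2-SVP raises the barrier, counted from the separated molecules, by 3.5 kcal/mol; both barriers are in electronic energy in the gas phase.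

The medium comes last. For acetonitrile, the barrier, counted from the separated molecules, rises by 1.4 kcal/mol on the way from the gas phase into a conductor-like polarizable continuum model of acetonitrile, at B3LYP-D3(BJ)/def2-SVP, in electronic energy, and the barrier, counted from the separated molecules, rises by 1.4 kcal/mol on the way from the gas phase into the SMD (solvation model based on density) continuum model of acetonitrile, at B3LYP-D3(BJ)/def2-SVP, in electronic energy. For toluene, the barrier, counted from the separated molecules, moves by 0.7 kcal/mol on the way from the gas phase into a conductor-like polarizable continuum model of toluene, at B3LYP-D3(BJ)/def2-SVP, in electronic energy: the two values count as about the same, and the barrier, counted from the separated molecules, rises by 1.5 kcal/mol on the way from the gas phase into the SMD (solvation model based on density) continuum model of toluene, at B3LYP-D3(BJ)/def2-SVP, in electronic energy.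

Where does the step lead? The reaction has a -25.0 kcal/mol reaction energy between the separate, relaxed molecules of the two sides, in electronic energy at ωB97M-V/def2-TZVP//B3LYP-D3(BJ)/def2-SVP in the gas phase. The blind forecast of -15.0 kcal/mol for the reaction energy in electronic energy between the separate, relaxed molecules of the two sides at ωB97M-V/def2-TZVP//B3LYP-D3(BJ)/def2-SVP in the gas phase was 10.0 kcal/mol too high. The path shows a -21.1 kcal/mol reaction energy between the minima at the two ends of the path, in electronic energy at ωB97M-V/def2-TZVP//B3LYP-D3(BJ)/def2-SVP in the gas phase. The calculation finds a -16.1 kcal/mol reaction energy between the minima at the two ends of the path, in electronic energy at B3LYP-D3(BJ)/def2-SVP in the gas phase.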